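Which bonds change in the step `COC[CH2:6]/[CH:3]=[CH:1]\[CH:5]=[CH2:4]>>COC/[CH:6]=[CH:3]\[CH:1]=[CH:5]/[CH3:4]`, and how high is its barrier? C6 is a methylene carbon: it carries H6, a second hydrogen and a methoxymethyl group, and it is joined to C3 of a conjugated diene. The oxygen of that group stands one carbon away from C6, and the methoxymethyl group holds none of the reacting atoms. The diene runs C3, C1, C5, C4, with its double bonds between C3 and C1 and between C5 and C4. The double bond between C3 and C1 is drawn cis, with C6 and C5 on the same side. C3, C1 and C5 each bear one hydrogen, and C4 is a terminal methylene with two. As drawn, from left to right, this step is a [1,5]-sigmatropic hydrogen shift. The five carbons C6, C3, C1, C5 and C4 form an open chain, and H6 passes from one end of it to the other. The H6-C6 bond breaks and the H6-C4 bond forms. In the same step C6-C3 rises to a double bond, C1-C5 rises to a double bond, C3-C1 drops to a single bond and C5-C4 drops to a single bond. The product is again a conjugated diene, now with its double bonds at C6-C3 and C1-C5, both drawn cis. C6 now bears one hydrogen beside the methoxymethyl group, C4 has become a methyl group that holds the former H6, and C3, C1 and C5 keep their one hydrogen each. Barriers from the reactant at its lowest located minimum, in electronic energy, in the gas phase, on geometries optimised at B3LYP-D3(BJ)/def2-SVP. The barrier of this step: 35.6 kcal/mol at B3LYP-D3(BJ)/def2-SVP; 37.3 kcal/mol at B3LYP-D3(BJ)/def2-TZVP; the move, +1.7 kcal/mol. In its class, 502 steps computed alike, the same change comes to +1.4 kcal/mol in the median and to between +0.7 kcal/mol and +1.9 kcal/mol in eight of ten: this step lies inside that span. What to allow for on a next step of this class computed alike: 0.7 kcal/mol around the barrier at B3LYP-D3(BJ)/def2-SVP with the class's median added, as in eight of ten or more of these steps. Tried on this step: 37.0 kcal/mol expected, 37.3 kcal/mol found at B3LYP-D3(BJ)/def2-TZVP: off by 0.3 kcal/mol, inside the allowance.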